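`C=C[N:7]=[N+:8]=[N-:5].COC(=O)C[C:9]#[CH:6]>>C=C[n:7]1[n:8][n:5][cH:6][c:9]1CC(=O)OC`

`N#CC[N:7]=[N+:8]=[N-:5].COC(=O)C[C:9]#[CH:6]>>COC(=O)C[c:9]1[n:7](CC#N)[n:8][n:5][cH:6]1`

Each of the two reactions drawn here, read from left to right, is a 1,3-dipolar cycloaddition of an azide to an alkyne.

One change between the two drawings: the group on N7 of the azide. The vinyl member has a vinyl group there, its carbon-carbon double bond starting at the carbon attached to N7. The cyanomethyl member has a cyanomethyl group, a methylene carbon attached to N7 and carrying the cyano group. Note for later: this group sits directly on N7, a reacting atom.

Everything else is shared. Each azide is a chain of three nitrogens: N7 carries the group, N8 in the middle has the formal positive charge, and terminal N5 has the formal negative charge. The partner in both members is the same methyl ester, a terminal alkyne. C6 is the alkyne carbon bearing hydrogen, and C9 carries a methylene that leads to the ester group.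

Two bonds form in each member, N7-C9 and N5-C6, and no bond breaks. Each product is a triazole, a five-membered ring with three adjacent nitrogens and two carbons. Going round, the ring runs N7, N8, N5, C6, C9 and back to N7. The changed group stays on N7, right beside the ester-bearing methylene on C9, and C6 keeps its hydrogen.

A barrier means, for both members, the height above the separated molecules; a gap is called only where it is larger than 1.0 kcal/mol; electronic energy and the level B3LYP-D3(BJ)/def2-SVP apply to every barrier here; both media use one set of geometries, optimised in the gas phase.

The vinyl member's barrier stands at 11.3 kcal/mol and the cyanomethyl member's at 8.7 kcal/mol in the gas phase: the cyanomethyl member has the lower barrier, by 2.6 kcal/mol.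

In a conductor-like polarizable continuum model of acetonitrile one finds a barrier of 14.5 kcal/mol for the vinyl member and of 13.3 kcal/mol for the cyanomethyl member; between the two lies a gap of 1.2 kcal/mol, the cyanomethyl member being the lower.

The change from the gas phase to the conductor-like model of acetonitrile moves the vinyl member's barrier by +3.2 kcal/mol and the cyanomethyl member's by +4.6 kcal/mol; the gap, the cyanomethyl member's barrier less the vinyl member's, goes from -2.6 kcal/mol to -1.2 kcal/mol: a move of 1.4 kcal/mol.

Over 420 counted pairs, made of 327 reactions of this class, a barrier's move has a median size of 2.0 kcal/mol, a gap's move one of 0.3 kcal/mol, and eight of ten gaps move by no more than 0.8 kcal/mol; of the 226 pairs whose gap is called in the gas phase, the order in the conductor-like model of acetonitrile is the same in 185, the reverse in none and too close to call in 41; this pair is among those counted.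

If a further pair of this class is in question, the estimate of the gap in the conductor-like model of acetonitrile is the gap in the gas phase, to within 0.8 kcal/mol in eight cases of ten; a single barrier is another matter: its median move, 2.0 kcal/mol, is at least twice the gap's, 0.3 kcal/mol; these numbers leave aside how near the continuum model comes to the truth.

Here the gap moves by 1.4 kcal/mol, which is beyond the allowance of 0.8 kcal/mol; and the order stands: the lower barrier is the cyanomethyl member's in the gas phase and in the conductor-like model of acetonitrile.

How often such an estimate holds was counted on some computed cases of the class; for further cases it may hold less often.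

The gas-phase barriers are better taken from ωB97M-V/def2-TZVP, which on the same geometries gives 18.3 kcal/mol for the vinyl member and 15.7 kcal/mol for the cyanomethyl member.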